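The task is to follow the reaction `C[CH2:5][OH:7].C1C[C:6](=[O:3])C1>>C[CH:5]=[O:7].C1C[CH:6]([OH:3])C1` along its path, to locate its transition state and to state how high its barrier stands.

The first molecule, `C[CH2:5][OH:7]`, is an alcohol. Its carbon C5 bears a methyl group, the oxygen O7, the hydrogen H5 and one further hydrogen that stays on C5 in the drawing, and O7 bears H7. The second molecule, `[O:3]=[C:6]1CCC1`, is a ring of four carbons with one carbonyl group. Its carbon C6 is joined to two ring methylene groups and carries O3 by a double bond. Only these two molecules are drawn, and neither carries a formal charge.

On the right side, C5 stands in `C[CH:5]=[O:7]`, where it keeps its methyl group and is double-bonded to O7. C6 stands in `[OH:3][CH:6]1CCC1`, where the ring is intact, and C6 carries the former H5 as well as O3, which carries the former H7. So H5 passes from carbon to carbon and H7 from oxygen to oxygen. Two bonds form and two break: H5-C5 breaks, O7-H7 breaks, H5-C6 forms and H7-O3 forms. C5-O7 rises to a double bond and C6-O3 drops to a single bond.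

The step drawn here, read from left to right, is an uncatalysed transfer of two hydrogens from an alcohol to a carbonyl group.

By bond order is meant the Wiberg bond order in the IAO basis. Where on the path does the transition state lie? The transition state lies at 49% of the stretch of the path in which the bonds change. How far have H5-C6, H7-O3, H5-C5 and O7-H7 come at that point? The four forming and breaking bonds have made 51% of their change in bond order at the transition state, on average: by that measure (under 40% early, over 60% late) it is central; where it lies on the way, in per cent of the stretch, is another measure. At the transition state, H5-C6, H7-O3, H5-C5 and O7-H7 are about equally far along. The path has a single stage.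

On the energy side, energies are given in electronic energy at B3LYP-D3(BJ)/def2-SVP in the gas phase and a barrier is counted from the complex of the two partners, unless something else is named. How high does the path reach? The calculation gives a barrier of 32.9 kcal/mol in electronic energy above the complex of the two partners at B3LYP-D3(BJ)/def2-SVP in the gas phase, and right beside it stands a barrier of 37.9 kcal/mol in electronic energy above the complex of the two partners at ωB97M-V/def2-TZVP//B3LYP-D3(BJ)/def2-SVP in the gas phase.

Look at H5 between C5 and C6 and at H7 between O7 and O3. At 51% of the stretch of the path in which the bonds change, the electronic energy at B3LYP-D3(BJ)/def2-SVP in the gas phase is 32.7 kcal/mol above the complex of the two partners, with H5-C6 at 1.30 Å (bond order 0.51), H7-O3 at 1.16 Å (0.48), H5-C5 at 1.38 Å (0.41), O7-H7 at 1.23 Å (0.39). The atoms to look at next are C6 and O3, which receive H5 and H7. At 96% of that stretch the energy is 16.7 kcal/mol, with H5-C6 at 1.11 Å (bond order 0.86), H7-O3 at 0.98 Å (0.77), H5-C5 at 1.79 Å (0.07), O7-H7 at 1.68 Å (0.10). The point at 96% of that stretch is not the path's end: its energy stands 13.0 kcal/mol above the minimum at the product end of the path. The step has a 3.7 kcal/mol reaction energy in electronic energy between the minima at the two ends of the path at B3LYP-D3(BJ)/def2-SVP in the gas phase.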